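Look at the reaction on the board: `[N-:5]=[N+:1]=[O:2].C[C:7]#[C:9]Cc1ccccc1>>C[c:7]1[n:5][n:1][o:2][c:9]1Cc1ccccc1`. What sits on the reacting atoms? On the triple bond, C7 carries a methyl group, and C9 carries a methylene group that bears a phenyl ring. The other molecule has only three atoms in a row: O2 at one end, N1 in the middle, N5 at the other end. Which bonds must form? O2-C9 forms, and N5-C7 forms. C7, N5, N1, O2 and C9 then make up a ring of five atoms in the product.

The step drawn here, read from left to right, is a 1,3-dipolar cycloaddition of nitrous oxide to an alkyne.

How high is the barrier of this step? And which number do you get when you change the kind of energy or the level of theory?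

First, a convention for you: read every energy as electronic energy at ωB97M-V/def2-TZVP on geometries from B3LYP-D3(BJ)/def2-SVP in the gas phase unless the sentence names something else, and every barrier as measured from the separated molecules. On that footing, the calculation places the saddle point at a 28.6 kcal/mol barrier in electronic energy above the separated molecules at ωB97M-V/def2-TZVP//B3LYP-D3(BJ)/def2-SVP in the gas phase.

Now walk through the kinds of energy. With zero-point energy you reach a 29.3 kcal/mol barrier in electronic energy with zero-point energy above the separated molecules at ωB97M-V/def2-TZVP//B3LYP-D3(BJ)/def2-SVP in the gas phase. What about enthalpy? You get a 28.7 kcal/mol barrier in enthalpy above the separated molecules at ωB97M-V/def2-TZVP//B3LYP-D3(BJ)/def2-SVP in the gas phase. Next comes a 39.6 kcal/mol barrier in free energy (harmonic, 1 atm) above the separated molecules at ωB97M-V/def2-TZVP//B3LYP-D3(BJ)/def2-SVP in the gas phase. Treat the low modes differently and you have a 40.2 kcal/mol barrier in free energy (low modes after Grimme, 1 atm) above the separated molecules at ωB97M-V/def2-TZVP//B3LYP-D3(BJ)/def2-SVP in the gas phase.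

The standard state of a free energy is the reference concentration at which every dissolved species is counted. Change that reference and you find a 37.7 kcal/mol barrier in free energy (harmonic, 1 M) above the separated molecules at ωB97M-V/def2-TZVP//B3LYP-D3(BJ)/def2-SVP in the gas phase. With the low modes treated after Grimme once more, you have a 38.3 kcal/mol barrier in free energy (low modes after Grimme, 1 M) above the separated molecules at ωB97M-V/def2-TZVP//B3LYP-D3(BJ)/def2-SVP in the gas phase.

Now keep the geometries and vary the level. Side by side, with the saddle point and the minima on both sides kept as optimised at B3LYP-D3(BJ)/def2-SVP, the barrier in electronic energy above the separated molecules in the gas phase comes to 23.3 kcal/mol at B3LYP-D3(BJ)/def2-SVP, 27.4 kcal/mol at M06-2X/6-31G(d), 32.2 kcal/mol at M06-2X/def2-TZVP, 24.2 kcal/mol at PBE0-D3(BJ)/def2-SVP and 28.6 kcal/mol at ωB97M-V/def2-TZVP.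

What does each change do against the level of the geometry? In electronic energy in the gas phase, the change from B3LYP-D3(BJ)/def2-SVP to M06-2X/6-31G(d)//B3LYP-D3(BJ)/def2-SVP raises the barrier, counted from the separated molecules, by 4.1 kcal/mol. Next, in electronic energy in the gas phase, the change from B3LYP-D3(BJ)/def2-SVP to M06-2X/def2-TZVP//B3LYP-D3(BJ)/def2-SVP raises the barrier, counted from the separated molecules, by 8.9 kcal/mol. Then, in electronic energy in the gas phase, the change from B3LYP-D3(BJ)/def2-SVP to PBE0-D3(BJ)/def2-SVP//B3LYP-D3(BJ)/def2-SVP moves the barrier, counted from the separated molecules, by 0.9 kcal/mol, which counts as about the same.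

Where does the step lead? The path ends with a reaction energy of -40.8 kcal/mol in electronic energy between the minima at the two ends of the path at B3LYP-D3(BJ)/def2-SVP in the gas phase. The same path shows a reaction energy of -43.2 kcal/mol in electronic energy between the minima at the two ends of the path at ωB97M-V/def2-TZVP//B3LYP-D3(BJ)/def2-SVP in the gas phase.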